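`C[C:2]1=[C:3](c2ccc(F)cc2)[CH2:9][O:1][S@@:7](=O)[CH2:4]1`

A methyl group sits on C2 and a para-fluorophenyl group on C3, and these two ring carbons share the double bond of the reactant. The reaction as drawn is `C[C:2]1=[C:3](c2ccc(F)cc2)[CH2:9][O:1][S@@:7](=O)[CH2:4]1>>C[C:2]([C:3](c1ccc(F)cc1)=[CH2:9])=[CH2:4].O=[S:7]=[O:1]`. As drawn, from left to right, this step is a retro-hetero-Diels-Alder loss of sulfur dioxide from a sultine to a diene. The ring of the reactant runs from C2 through C3, C9, O1, S7 and C4 back to C2. C9 is a methylene carbon lying between C3 and the ring oxygen O1. C4 is a second methylene carbon, lying between S7 and C2. S7 is the sulfur of the ring; besides O1 and C4 it bears one further oxygen, outside the ring, through a double bond, and it is drawn with a defined configuration. Two bonds break, both single bonds of the ring: C4-S7 and C9-O1. These two breaks open the ring and free the sulfur with both its oxygens. The C2-C3 double bond drops to a single bond. C4-C2 rises to a double bond, C3-C9 rises to a double bond, and O1-S7 rises to a double bond. The open-chain product has C4 and C9 as methylene ends: C2 now bears the methyl group and the double-bonded C4, C3 the para-fluorophenyl group and the double-bonded C9. In the other product, S7 bears two oxygens, O1 among them, each through a double bond, and no carbon. In this class one molecule passes through the saddle point; its barriers here are measured from the reactant at its lowest located minimum, at B3LYP-D3(BJ)/def2-SVP, on that level's own geometries and harmonic frequencies, the gas ideal at 1 atm, 298.15 K. To the electronic barrier are added the changes in zero-point energy and thermal enthalpy and the entropy term, which is minus the temperature times the change in entropy. This step has an electronic barrier of 17.9 kcal/mol; in free energy it stands at 16.8 kcal/mol: a correction of -1.1 kcal/mol. Four in five of 324 counted steps of the class show a correction from -2.3 kcal/mol to -1.2 kcal/mol, median -1.9 kcal/mol; this step's correction lies over that range. With only the electronic barrier of a further step in hand: take off 1.9 kcal/mol, keep 0.7 kcal/mol as margin; at least four of five counted steps lay inside. For this step the median correction gives 16.0 kcal/mol, the computed barrier 16.8 kcal/mol: a gap of 0.8 kcal/mol, outside the margin.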